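Bonds in play for `FC(F)[C:4]#[CH:5].C[B:3](C)[Cl:1]>>C[B:3](C)/[C:4](C(F)F)=[CH:5]\[Cl:1]`: C4-B3 forms, C5-Cl1 forms, B3-Cl1 breaks. C4-C5 is a triple bond in `[CH:5]#[C:4]C(F)F` and a double bond in `C[B:3](C)/[C:4](=[CH:5]\[Cl:1])C(F)F`. C4 carries the difluoromethyl group, C5 carries its hydrogen, and the two methyl groups stay on B3. The step drawn here, read from left to right, is a haloboration of an alkyne, boron and the halogen adding to one side over four centres.

Open points, for later me: how high is this step, and which of the several numbers called the barrier am I quoting? Where does the count start, at the separated molecules or at the complex they form?

Baseline to begin with. Energies are given in electronic energy at ωB97M-V/def2-TZVP//B3LYP-D3(BJ)/def2-SVP in the gas phase and a barrier is counted from the separated molecules, unless something else is named. The calculation gives a 19.4 kcal/mol barrier above the separated molecules, in electronic energy at ωB97M-V/def2-TZVP//B3LYP-D3(BJ)/def2-SVP in the gas phase.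

Now one kind of energy at a time, same saddle point throughout. Zero-point energy comes next, with a 20.5 kcal/mol barrier above the separated molecules, in electronic energy with zero-point energy at ωB97M-V/def2-TZVP//B3LYP-D3(BJ)/def2-SVP in the gas phase. Enthalpy then brings a 19.8 kcal/mol barrier above the separated molecules, in enthalpy at ωB97M-V/def2-TZVP//B3LYP-D3(BJ)/def2-SVP in the gas phase. Seen as a shift, at B3LYP-D3(BJ)/def2-SVP in the gas phase, enthalpy in place of electronic energy moves the barrier, counted from the separated molecules, by 0.4 kcal/mol: the two values count as about the same. Free energy in its harmonic form comes out as a 33.4 kcal/mol barrier above the separated molecules, in free energy (harmonic, 1 atm) at ωB97M-V/def2-TZVP//B3LYP-D3(BJ)/def2-SVP in the gas phase. As a shift, at B3LYP-D3(BJ)/def2-SVP in the gas phase, free energy (harmonic, 1 atm) in place of electronic energy raises the barrier, counted from the separated molecules, by 14.0 kcal/mol. The low modes after Grimme give a 33.6 kcal/mol barrier above the separated molecules, in free energy (low modes after Grimme, 1 atm) at ωB97M-V/def2-TZVP//B3LYP-D3(BJ)/def2-SVP in the gas phase.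

Last on this line is the standard state. For dissolved species, the standard state is the fixed reference concentration that every species is taken to have when its free energy is quoted. The harmonic treatment in that standard state gives a 31.5 kcal/mol barrier above the separated molecules, in free energy (harmonic, 1 M) at ωB97M-V/def2-TZVP//B3LYP-D3(BJ)/def2-SVP in the gas phase. With the low modes after Grimme, the entry is a 31.7 kcal/mol barrier above the separated molecules, in free energy (low modes after Grimme, 1 M) at ωB97M-V/def2-TZVP//B3LYP-D3(BJ)/def2-SVP in the gas phase.

Now the other zero: the complex of the two partners, the minimum at the reactant end of the path. Counted from it, the saddle point stands at a 23.0 kcal/mol barrier above the complex of the two partners, in electronic energy at ωB97M-V/def2-TZVP//B3LYP-D3(BJ)/def2-SVP in the gas phase. Free energy with the low modes after Grimme, from the same complex, comes to a 25.7 kcal/mol barrier above the complex of the two partners, in free energy (low modes after Grimme, 1 atm) at ωB97M-V/def2-TZVP//B3LYP-D3(BJ)/def2-SVP in the gas phase.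

How far apart do the two zeros lie? Counted from the complex of the two partners the barrier in electronic energy at B3LYP-D3(BJ)/def2-SVP in the gas phase is 6.2 kcal/mol higher than counted from the separated molecules. One caution: in a basis of this size each partner borrows the other's basis functions once the two are close, which lowers the complex and the transition state by a few kcal/mol against the separated molecules (basis-set superposition).

Where does the step lead? The path shows a reaction energy of -14.2 kcal/mol between the minima at the two ends of the path, in electronic energy at B3LYP-D3(BJ)/def2-SVP in the gas phase. The step has a reaction energy of -12.8 kcal/mol between the minima at the two ends of the path, in electronic energy at ωB97M-V/def2-TZVP//B3LYP-D3(BJ)/def2-SVP in the gas phase.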